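Notes to self, so I can pick this up cold later.

Start with the groups on the reacting atoms. In `O=[N+]([O-])[c:5]1nc[cH:2][n:8][n:1]1` the ring has six members, three of them nitrogen. C5 carries the nitro group and sits between N1 and the unlabelled ring nitrogen. N1 and N8 are bonded to each other. C2 carries a hydrogen and is bonded to N8 and to the unlabelled ring carbon. In `O=[N+]([O-])c1cccc([C:9]#[CH:4])c1` the alkyne has C4 as its terminal carbon, with a hydrogen on it, while C9 carries the benzene ring with its own nitro group.

The step as drawn: `O=[N+]([O-])[c:5]1nc[cH:2][n:8][n:1]1.O=[N+]([O-])c1cccc([C:9]#[CH:4])c1>>O=[N+]([O-])c1cccc(-[c:9]2[c:5]([N+](=O)[O-])nc[cH:2][cH:4]2)c1.[N:8]#[N:1]`. Two bonds form, C5-C9 and C2-C4. Two bonds break, C5-N1 and N8-C2. N1 and N8 leave the ring as dinitrogen. In the new six-membered ring, C5 still carries its nitro group, C9 still carries the benzene ring, and these two atoms are neighbours.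

The step drawn here, read from left to right, is a Diels-Alder reaction of a triazine or pyridazine with an alkyne in which dinitrogen leaves in the same kinetic step. From the saddle point the path followed at this level leads down to the aromatic ring and dinitrogen and passes the bicyclic adduct's geometry without stopping at a minimum.

The saddle point and the minima on both sides were optimised at B3LYP-D3(BJ)/def2-SVP. Every other level here is a single point on those geometries. What is open: how high is this barrier, and how far does the number differ from level to level? For the energies, what follows is electronic energy at B3LYP-D3(BJ)/def2-SVP in the gas phase, with each barrier counted from the separated molecules, wherever nothing else is named.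

Shifts come next, one level at a time. Take B3LYP/def2-SVP, which carries the same basis set and has no dispersion term in its name. Set against B3LYP-D3(BJ)/def2-SVP, B3LYP/def2-SVP//B3LYP-D3(BJ)/def2-SVP raises the barrier, counted from the separated molecules, by 11.3 kcal/mol; both barriers are in electronic energy in the gas phase. What about a level with another functional and another basis set, ωB97M-V/def2-TZVP? Set against B3LYP-D3(BJ)/def2-SVP, ωB97M-V/def2-TZVP//B3LYP-D3(BJ)/def2-SVP raises the barrier, counted from the separated molecules, by 7.3 kcal/mol; both barriers are in electronic energy in the gas phase.

Now the barriers themselves, with the geometry's own level in front and the other two in the order of the shifts. Level after level on the same structures (the saddle point and the minima on both sides, from B3LYP-D3(BJ)/def2-SVP), the barrier in electronic energy above the separated molecules in the gas phase reads 13.5 kcal/mol at B3LYP-D3(BJ)/def2-SVP, 24.8 kcal/mol at B3LYP/def2-SVP and 20.8 kcal/mol at ωB97M-V/def2-TZVP.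

Reaction energies get their own note, from the separate reactants to the separate pyridine product and dinitrogen. The level of the geometry gives a -102.9 kcal/mol reaction energy between the separate, relaxed molecules of the two sides, in electronic energy at B3LYP-D3(BJ)/def2-SVP in the gas phase. The single point without the dispersion term in its name gives a -97.7 kcal/mol reaction energy between the separate, relaxed molecules of the two sides, in electronic energy at B3LYP/def2-SVP//B3LYP-D3(BJ)/def2-SVP in the gas phase. The last single point gives a -105.2 kcal/mol reaction energy between the separate, relaxed molecules of the two sides, in electronic energy at ωB97M-V/def2-TZVP//B3LYP-D3(BJ)/def2-SVP in the gas phase.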